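`C/[CH:2]=[CH:6]/N.C[C:1](C)=[NH:7]`

C1-C2, N7-C6, C6-C2 and C1-N7 are the bonds at stake in `C/[CH:2]=[CH:6]/N.C[C:1](C)=[NH:7]>>C[C:1]1(C)[NH:7][CH:6](N)[CH:2]1C`. In this step, as in every member of its class, a carbon-carbon bond forms, a carbon-nitrogen bond forms, a carbon-carbon double bond becomes a single bond and a carbon-nitrogen double bond becomes a single bond; the members are steps that start from two molecules, all from a public data set and recomputed here. The class takes in which changing bonds share an atom and leaves out all else in a structure; in size the members go up to 10 non-hydrogen atoms. The molecule with the carbon-carbon double bond is a small primary enamine, a propene chain with a free amino group on one alkene carbon, drawn trans. Its double bond runs between C2 and C6: C2 carries a methyl group and one hydrogen, and C6 carries the amino group and one hydrogen. The other molecule is the imine of acetone with a bare hydrogen on nitrogen: C1 carries two methyl groups and is double-bonded to N7, and N7 carries one hydrogen. Both molecules are neutral and open-chain. The imine carbon C1 is joined to the methyl-bearing C2, and the imine nitrogen N7 to the amino-bearing C6. C1-C2 forms and N7-C6 forms, while C6-C2 drops to a single bond and C1-N7 drops to a single bond. At the saddle point the reacting atoms form a ring of four atoms. New in the product is a four-membered ring of C1, C2, C6 and N7, in which C6 now bears two nitrogens, the amino group and the ring nitrogen N7. Geometries from B3LYP-D3(BJ)/def2-SVP; on them electronic energies in the gas phase, barriers from the separated molecules. This step's barrier reads 54.4 kcal/mol at M06-2X/def2-TZVP and 53.4 kcal/mol at ωB97M-V/def2-TZVP, a move by -1.0 kcal/mol. Over 85 steps of the class, computed alike, that change has a median of -1.0 kcal/mol; its middle eight tenths run from -2.0 kcal/mol to -0.4 kcal/mol: this step lies inside that span. The barrier at ωB97M-V/def2-TZVP of a next step computed alike is estimated by its barrier at M06-2X/def2-TZVP with the class's median added, give or take 1.0 kcal/mol: the sum lay that near in eight of ten or more of the steps counted. Taken as it is, this step's barrier at M06-2X/def2-TZVP misses the one at ωB97M-V/def2-TZVP by 1.0 kcal/mol; the class's median added gives a sum of 53.4 kcal/mol, 0.0 kcal/mol away: within the allowance. This step is itself among the 85 steps counted.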